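In both cases every bond survives the step, and the drawing at the end repeats the drawing at the start. The first case is molecule A, `n1c[cH:2][n:5](-[c:7]2[cH:8]c3c(c(c(cn3C3CC3)C(=O)O)=O)c[c:3]2[F:9])[c:10]1[CH3:4]`, a fused bicyclic acid with a cyclopropyl ring on its ring nitrogen and an imidazole ring on its benzene ring. The second is molecule B, `c12CCN(C(C)C)C(Cn1nc(Nc1ncc3c[c:14]([F:17])[c:19](-[c:13]4[c:15]([CH3:11])c(N)cn[cH:20]4)[cH:16]c3c1)c2)=O`, a fused bicyclic core of benzene and pyridine rings that carries a second pyridine ring on its benzene ring.

In each the step is the passage of two joined aromatic rings through a common plane. The two drawings share one feature at the moving part: the axis leaves a carbon of a benzene ring fused to a pyridine-type ring, C7 in molecule A and C19 in molecule B. They part at the other end of the axis. In molecule A that end is N5, a ring nitrogen of the imidazole ring, and in molecule B it is C13, a ring carbon of the pyridine ring. The origin of both energies and geometries is a neural network potential named OrbMol v2.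

Next to the axis of molecule A, C10 bears a methyl group, C2 bears a hydrogen, C3 bears a fluorine and C8 bears a hydrogen. The second nitrogen of the imidazole ring is bonded to C10. At the saddle point C10 of molecule A faces C8 and C2 faces C3. The angle between the two ring planes of molecule A reads 0° at the saddle point, against about 55° before the turn and about 55° after the turn. The torsion angle C10-N5-C7-C3 of molecule A measures 180° at the saddle. Where C10 of molecule A passes C8, H4···H8 closes to 2.01 Å at the saddle. Where C2 of molecule A passes C3, the nearest approach is H2···F9 at 2.02 Å. N5-C7 of molecule A moves from 1.41 Å through 1.42 Å in the transition structure to 1.41 Å.

Next to the axis of molecule B, C20 bears a hydrogen, C15 bears a methyl group, C16 bears a hydrogen and C14 bears a fluorine. The pyridine ring also has an amino group on the carbon beyond C15. In the flat form of molecule B C15 lines up with C16, and C20 with C14. The twist about C13-C19 of molecule B reads 5° at the saddle, against about 65° before the turn and about 75° after the turn. The torsion angle C15-C13-C19-C14 of molecule B measures -173° at the saddle point. On the edge where C15 of molecule B faces C16, the closest contact at the transition state is H11···H16 at 1.85 Å. On the edge where C20 of molecule B faces C14, the closest contact at the transition state is H20···F17 at 1.94 Å. C13-C19 of molecule B is 1.49 Å before the turn, 1.51 Å at the saddle and 1.49 Å after the turn. The angle C15-C13-C19 of molecule B reads 125° at the saddle, against 122° before the turn and 122° after the turn.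

Numbers mean gas-phase electronic energy, measured from the first minimum. The end minus the start of molecule A comes to 0.3 kcal/mol, and the two count as level. End minus start of molecule B comes to 0.1 kcal/mol, and the two count as level. The saddle points give a 6.2 kcal/mol barrier for molecule A and a 13.9 kcal/mol barrier for molecule B. Each barrier comes from one starting conformer only. Set side by side, the two turns can now be read against each other. From molecule A to molecule B the barrier goes up by 7.7 kcal/mol. The drawings differ at the axis atom, in the ring that carries it, and in the fused cores. These are different molecules, so a gap in barrier need not come from the axis alone. The acid and cyclopropyl ring of molecule A sit on the far side of its fused core, as does the amino-linked bicyclic substituent of molecule B. The potential mimics ωB97M-V with def2-TZVPD. Both turns were followed on that one footing, from the minimum before the turn to the minimum after the turn. Each molecule has one computed transition state here, and others may exist.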